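`C[C:5]1=[C:8](CC#N)[C@H:3]2CC[C@@H:7]1[C:6]2=[O:9]>>C[C:5]1=[CH:7]CC[CH:3]=[C:8]1CC#N.[C-:6]#[O+:9]`

`C[C:5]1=[C:8](c2cccc(F)c2)[C@@H:3]2CC[C@H:7]1[C:6]2=[O:9]>>C[C:5]1=[CH:7]CC[CH:3]=[C:8]1c1cccc(F)c1.[C-:6]#[O+:9]`

The two reactions shown share their class: either one, taken from left to right as drawn, is a cheletropic loss of carbon monoxide from a cyclic ketone to a diene.

The cyanomethyl member and the 3-fluorophenyl member share one core. On the left-hand side stands a single bicyclic ketone: a six-membered carbon ring runs through C3, C8, C5, C7 and two methylene carbons, and the carbonyl carbon C6 bridges C3 and C7. The ring double bond lies between C5 and C8, and C5 carries a methyl group. On the right-hand side stand two separate molecules: a six-membered ring diene and carbon monoxide, which consists of C6 and O9.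

Two bonds break: C3-C6 and C7-C6. The right-hand side has no bond between atoms that are unbonded on the left. C3-C8 rises to a double bond, and C5-C7 rises to a double bond. C8-C5 drops to a single bond. C6-O9 is drawn double on the left and triple on the right.

The one group that is changed stands on C8, on both sides of the reaction. In the cyanomethyl member, C8 carries a methylene carbon that bears the cyano group. In the 3-fluorophenyl member, C8 carries a benzene ring directly, with fluorine on the ring carbon two along from the point of attachment. C8 is itself an atom whose bonds change, and it is next to C3, an end of a broken bond. C7, the other such end, lies further off, through C5.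

Lower means further towards the negative; at 1.0 kcal/mol or less apart, two reaction energies are too close to call; for both members the reaction energy is taken between the separate, relaxed molecules of the two sides, right-hand side less left-hand side; neither the kind of energy nor the medium changes: each number is an electronic reaction energy in the gas phase; the structures of reactants and products were optimised once, at B3LYP-D3(BJ)/def2-SVP, and both levels use them.

Taken at M06-2X/def2-TZVP, the reaction energy is 6.3 kcal/mol in the cyanomethyl member's case and 8.1 kcal/mol in the 3-fluorophenyl member's: the cyanomethyl member is lower in reaction energy by 1.8 kcal/mol.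

For the reaction energy at ωB97M-V/def2-TZVP the calculation returns 8.8 kcal/mol for the cyanomethyl member and 10.1 kcal/mol for the 3-fluorophenyl member; the difference comes to 1.3 kcal/mol, and the lower value belongs to the cyanomethyl member.

The 3-fluorophenyl member's reaction energy less the cyanomethyl member's equals the energy of an exchange on paper, in which the 3-fluorophenyl member's reaction runs forwards and the cyanomethyl member's backwards.

The step from M06-2X/def2-TZVP to ωB97M-V/def2-TZVP changes the reaction energy of the cyanomethyl member by +2.5 kcal/mol and that of the 3-fluorophenyl member by +2.0 kcal/mol; the difference reads +1.8 kcal/mol at M06-2X/def2-TZVP and +1.3 kcal/mol at ωB97M-V/def2-TZVP and so changes by 0.5 kcal/mol.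

The count for this class covers 320 pairs built from 264 reactions: the median shift of a reaction energy is 1.8 kcal/mol in size, the median change of a difference 0.3 kcal/mol; eight in ten differences change by 0.5 kcal/mol or less; ranking is possible at M06-2X/def2-TZVP for 173 pairs: at ωB97M-V/def2-TZVP the ranking comes out the same in 154, opposite in none, too close to call in 19; this pair is part of that count.

If a further pair from the class is to be judged, take the difference as it stands at M06-2X/def2-TZVP and use that value at ωB97M-V/def2-TZVP: eight pairs out of ten stay within 0.5 kcal/mol; the ranking is kept in 154 of 173 ranked pairs; the 0.3 kcal/mol of a difference compares with 1.8 kcal/mol for a reaction energy on its own: at least double; what is measured is the change of level, not the error of either level.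

In this pair the difference changes by 0.5 kcal/mol, within the rule's 0.5 kcal/mol; the cyanomethyl member stays the lower member, at M06-2X/def2-TZVP and at ωB97M-V/def2-TZVP.

How often such an estimate holds was counted on some computed cases of the class; for further cases it may hold less often.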